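`O=[C:5]=[C:9](F)F.COC(=O)C[C:8]#[C:1]C(F)(F)F`

Two fluorines sit on C9, and C9 is double-bonded to C5, which carries the oxygen. In the other molecule, C1 and C8 are joined by a triple bond. C1 carries the trifluoromethyl group. C8 carries a methylene group, and that methylene leads on to the methyl ester. I write the whole step out: `O=[C:5]=[C:9](F)F.COC(=O)C[C:8]#[C:1]C(F)(F)F>>COC(=O)C[C:8]1=[C:1](C(F)(F)F)[C:5](=O)[C:9]1(F)F`. The step drawn here, read from left to right, is a [2+2] cycloaddition of a ketene with an alkyne to a cyclobutenone.

Two bonds form, C9-C8 and C5-C1. C9-C5 drops to a single bond. C1-C8 is triple on the left and double on the right. The product holds a ring of four carbons, C8, C1, C5 and C9, with the oxygen still on C5 and both fluorines still on C9.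

Now I need energies. I work with one saddle point, optimised at B3LYP-D3(BJ)/def2-SVP together with the minima on both sides. Every other level I use is a single point on those geometries. How high is this barrier at each level? Which way does each shift go, and by how much? Unless the sentence names something else, read every energy as electronic energy at B3LYP-D3(BJ)/def2-SVP in the gas phase and every barrier as measured from the separated molecules.

I take the shifts first and the barriers themselves afterwards. I start with the level that keeps the functional and changes the basis set. With B3LYP-D3(BJ)/def2-SVP as the reference, B3LYP-D3(BJ)/def2-TZVP//B3LYP-D3(BJ)/def2-SVP gives a barrier, counted from the separated molecules, that is 3.8 kcal/mol higher, in electronic energy in the gas phase. Now I change the functional as well, and I begin with M06-2X/6-31G(d). With B3LYP-D3(BJ)/def2-SVP as the reference, M06-2X/6-31G(d)//B3LYP-D3(BJ)/def2-SVP gives a barrier, counted from the separated molecules, that is 1.8 kcal/mol higher, in electronic energy in the gas phase. The same functional with the other basis set comes next. With B3LYP-D3(BJ)/def2-SVP as the reference, M06-2X/def2-TZVP//B3LYP-D3(BJ)/def2-SVP gives a barrier, counted from the separated molecules, that is 6.3 kcal/mol higher, in electronic energy in the gas phase. One level remains, with a third functional. With B3LYP-D3(BJ)/def2-SVP as the reference, ωB97M-V/def2-TZVP//B3LYP-D3(BJ)/def2-SVP gives a barrier, counted from the separated molecules, that is 5.9 kcal/mol higher, in electronic energy in the gas phase.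

Those were differences. I commit now to the barriers themselves, in the same order. I start with the saddle point as found: it has a barrier of 2.5 kcal/mol in electronic energy above the separated molecules at B3LYP-D3(BJ)/def2-SVP in the gas phase. On the same structures, my next entry is a barrier of 6.3 kcal/mol in electronic energy above the separated molecules at B3LYP-D3(BJ)/def2-TZVP//B3LYP-D3(BJ)/def2-SVP in the gas phase. Then I write down a barrier of 4.3 kcal/mol in electronic energy above the separated molecules at M06-2X/6-31G(d)//B3LYP-D3(BJ)/def2-SVP in the gas phase. Beside it I set a barrier of 8.8 kcal/mol in electronic energy above the separated molecules at M06-2X/def2-TZVP//B3LYP-D3(BJ)/def2-SVP in the gas phase. That leaves a barrier of 8.4 kcal/mol in electronic energy above the separated molecules at ωB97M-V/def2-TZVP//B3LYP-D3(BJ)/def2-SVP in the gas phase.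

What energy separates the two sides of the drawing? I keep the same order of levels here too. I begin with a reaction energy that comes to -75.9 kcal/mol in electronic energy between the separate, relaxed molecules of the two sides at B3LYP-D3(BJ)/def2-SVP in the gas phase. Next I note a reaction energy that comes to -68.2 kcal/mol in electronic energy between the separate, relaxed molecules of the two sides at B3LYP-D3(BJ)/def2-TZVP//B3LYP-D3(BJ)/def2-SVP in the gas phase. The third entry is a reaction energy that comes to -77.8 kcal/mol in electronic energy between the separate, relaxed molecules of the two sides at M06-2X/6-31G(d)//B3LYP-D3(BJ)/def2-SVP in the gas phase. The fourth is a reaction energy that comes to -70.3 kcal/mol in electronic energy between the separate, relaxed molecules of the two sides at M06-2X/def2-TZVP//B3LYP-D3(BJ)/def2-SVP in the gas phase. I close with a reaction energy that comes to -74.9 kcal/mol in electronic energy between the separate, relaxed molecules of the two sides at ωB97M-V/def2-TZVP//B3LYP-D3(BJ)/def2-SVP in the gas phase.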